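How far does the barrier of the step `[F:4][C:5][Cl:8].C1COC([SiH3:7])O1>>C1COC([SiH2:7][C@H:5]([F:4])[Cl:8])O1` differ from one level of theory to another?

C5-Si7 and C5-H7 have to be made, and Si7-H7 has to be broken. The reactant `[F:4][C:5][Cl:8]` brings C5, which carries F4 and Cl8 and nothing else. The other reactant, `[SiH3:7]C1OCCO1`, brings Si7, which bears three hydrogens, H7 among them, and a ring carbon that stands between two oxygen atoms of a five-membered ring. In the product `[F:4][C@H:5]([Cl:8])[SiH2:7]C1OCCO1`, C5 is bonded to F4, Cl8, the former H7 and Si7, and Si7 keeps two hydrogens and the ring carbon. The ring is drawn alike on both sides.

As drawn, from left to right, this step is an insertion of a singlet carbene into the Si-H bond of a hydrosilane.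

The saddle point of this step and the minima on both sides were optimised at B3LYP-D3(BJ)/def2-SVP. The two other levels, M06-2X/def2-TZVP and ωB97X-D/6-311+G(d,p), enter as single points on those geometries. Two questions are open. What does going to the first of these do to the barrier? What does going to the second do to it?

Unless something else is named, an energy here is an electronic energy at B3LYP-D3(BJ)/def2-SVP in the gas phase and a barrier is counted from the separated molecules.

The shifts come ahead of the barriers themselves. Taking the levels in the order named, with B3LYP-D3(BJ)/def2-SVP as the reference, M06-2X/def2-TZVP//B3LYP-D3(BJ)/def2-SVP gives a barrier, counted from the separated molecules, that is 1.9 kcal/mol higher, in electronic energy in the gas phase. Turning to the second single point, with B3LYP-D3(BJ)/def2-SVP as the reference, ωB97X-D/6-311+G(d,p)//B3LYP-D3(BJ)/def2-SVP gives a barrier, counted from the separated molecules, that is 4.0 kcal/mol higher, in electronic energy in the gas phase.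

Now the barriers themselves, in the same order of levels, with the geometry's own level at the head. The saddle point of the step stands at a barrier of 2.9 kcal/mol at B3LYP-D3(BJ)/def2-SVP in the gas phase, in electronic energy, above the separated molecules. The first single point yields a barrier of 4.8 kcal/mol at M06-2X/def2-TZVP//B3LYP-D3(BJ)/def2-SVP in the gas phase, in electronic energy, above the separated molecules. The second single point delivers a barrier of 6.9 kcal/mol at ωB97X-D/6-311+G(d,p)//B3LYP-D3(BJ)/def2-SVP in the gas phase, in electronic energy, above the separated molecules.

What separates the two ends of the step, the reactants and the product? Taken in the same order of levels, the step starts out with a -71.8 kcal/mol reaction energy at B3LYP-D3(BJ)/def2-SVP in the gas phase, in electronic energy, between the separate, relaxed molecules of the two sides. The first single point assigns it a -71.5 kcal/mol reaction energy at M06-2X/def2-TZVP//B3LYP-D3(BJ)/def2-SVP in the gas phase, in electronic energy, between the separate, relaxed molecules of the two sides. The second single point comes to a -71.4 kcal/mol reaction energy at ωB97X-D/6-311+G(d,p)//B3LYP-D3(BJ)/def2-SVP in the gas phase, in electronic energy, between the separate, relaxed molecules of the two sides.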